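`C[C:1]#[N+:6][O-:2].[CH2:4]=[S:9]>>C[C:1]1=[N:6][O:2][CH2:4][S:9]1`

`C[C:1]#[N+:6][O-:2].c1coc([CH:4]=[S:9])n1>>C[C:1]1=[N:6][O:2][C@@H:4](c2ncco2)[S:9]1`

One class holds both reactions shown: taken from left to right as drawn, either one is a 1,3-dipolar cycloaddition of a nitrile oxide to a thiocarbonyl group.

One hydrogen on C4 of the hydrogen member is an oxazol-2-yl ring in the oxazol-2-yl member, joined to C4 through the ring carbon that lies between the ring oxygen and the ring nitrogen. On the left-hand side of each reaction stand two separate molecules: the nitrile oxide, with C1 triply bonded to N6, a formal plus charge on N6 and a formal minus charge on O2; and the thiocarbonyl compound, with C4 double-bonded to S9. On the right-hand side stands one neutral molecule, holding a ring of five atoms that runs C1, N6, O2, C4, S9. The new bonds are C1-S9 and O2-C4, in both members. C1-N6 drops to a double bond, S9-C4 drops to a single bond, and the formal charges on N6 and O2 are gone. The changed group sits directly on C4, an atom whose bonds change, on both sides: on the left-hand side C4 carries it along with the double bond to S9, and on the right-hand side C4 is a ring atom bonded to O2, S9 and the group.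

Reaction energies are ranked with their signs, the more negative being the lower, and not ranked at 1.0 kcal/mol or less apart; for both members the reaction energy is taken between the separate, relaxed molecules of the two sides, right-hand side less left-hand side; what is compared throughout is the reaction energy at B3LYP-D3(BJ)/def2-SVP in the gas phase; the same structures, optimised at B3LYP-D3(BJ)/def2-SVP, are used for both kinds of energy, and the harmonic frequencies come from that level; the zero-point-corrected energy of a molecule is its electronic energy together with what its harmonic vibrations hold at absolute zero.

The hydrogen member's reaction energy in electronic energy amounts to -43.1 kcal/mol, the oxazol-2-yl member's to -35.6 kcal/mol: a difference of 7.5 kcal/mol, and the hydrogen member lies lower.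

For the reaction energy in the zero-point-corrected energy the calculation returns -38.7 kcal/mol for the hydrogen member and -32.5 kcal/mol for the oxazol-2-yl member; the difference comes to 6.2 kcal/mol, and the lower value belongs to the hydrogen member.

Run the oxazol-2-yl member's reaction forwards and the hydrogen member's backwards, on paper: the energy of that exchange is the oxazol-2-yl member's reaction energy less the hydrogen member's.

On going from electronic energy to the zero-point-corrected energy the reaction energy of the hydrogen member shifts by +4.4 kcal/mol, the one of the oxazol-2-yl member by +3.1 kcal/mol; the difference was +7.5 kcal/mol and becomes +6.2 kcal/mol: a change of 1.3 kcal/mol.

From 59 reactions of this class 83 pairs were formed and counted: a pair's difference changes by a median of 0.8 kcal/mol, against 3.6 kcal/mol for a reaction energy alone, both as sizes; in eight pairs out of ten the change is 1.2 kcal/mol or less; a lower member is named in electronic energy in 55 pairs; in the zero-point-corrected energy that member stays lower in 52, gives way in none, and the call is too close in 3; this pair was itself counted.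

For one more pair from the class, the difference in electronic energy is kept as the estimate in the zero-point-corrected energy, with 1.2 kcal/mol either way covering eight cases out of ten; the lower member stays the lower in 52 of 55 pairs that can be ranked; for a single reaction energy the median shift is 3.6 kcal/mol, two times the difference's 0.8 kcal/mol or more; the 1.2 kcal/mol reflects how the differences scatter, not how accurate the harmonic treatment is.

This pair's own difference changes by 1.3 kcal/mol between the two settings, outside the rule's 1.2 kcal/mol; the hydrogen member stays the lower member, in electronic energy and in the zero-point-corrected energy.

How often such an estimate holds was counted on some computed cases of the class; for further cases it may hold less often.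

On the same geometries the more reliable ωB97M-V/def2-TZVP gives electronic reaction energies of -50.2 kcal/mol for the hydrogen member and -45.0 kcal/mol for the oxazol-2-yl member.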